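What stands around the reacting atoms in `COC(OC)[C:7]#[C:3][C@H:1](C)[O:4][S:2]C>>COC(OC)[C:7](=[C:3]=[CH:1]C)[S@:2](C)=[O:4]`? C1 bears a methyl group and a hydrogen and is joined to O4, O4 is joined to S2, and S2 bears a methyl group. C3 is joined to C1 and, by the triple bond, to C7, and C7 bears a carbon with two methoxy groups.

The step drawn here, read from left to right, is a [2,3]-sigmatropic rearrangement of a propargylic sulfenate to an allenyl sulfoxide.

As drawn, C7-S2 forms and C1-O4 breaks, while C7-C3 drops to a double bond and C3-C1 and O4-S2 each rise to a double bond. At the transition state the reacting atoms form a ring of five atoms.

What would the structures alone lead one to think? The forecaster reasoned that the sulfur lone pair should reach C7 easily past its small methyl group. It thought that bending the alkyne in a tight ring would cost some energy. The forecaster argued that the strong sulfur-oxygen bond of the sulfoxide would outweigh the cost of making an allene from an alkyne. It concluded that the barrier should be easy to pass and that the step should run strongly downhill.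

Before any number can test that, two things have to be settled: which energy, and counted from where. Unless something else is named, an energy here is an electronic energy at ωB97M-V/def2-TZVP on geometries from B3LYP-D3(BJ)/def2-SVP in the gas phase and a barrier is counted from the reactant at its lowest located minimum.

How high is the saddle point, then? The calculation gives a barrier of 17.0 kcal/mol in electronic energy above the reactant at its lowest located minimum at ωB97M-V/def2-TZVP//B3LYP-D3(BJ)/def2-SVP in the gas phase. The blind forecast of 14.0 kcal/mol for the barrier in electronic energy above the reactant at its lowest located minimum at ωB97M-V/def2-TZVP//B3LYP-D3(BJ)/def2-SVP in the gas phase turned out 3.0 kcal/mol too low.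

Is that bare electronic figure the one to trust? Zero-point energy brings a barrier of 15.8 kcal/mol in electronic energy with zero-point energy above the reactant at its lowest located minimum at ωB97M-V/def2-TZVP//B3LYP-D3(BJ)/def2-SVP in the gas phase. Enthalpy brings a barrier of 15.4 kcal/mol in enthalpy above the reactant at its lowest located minimum at ωB97M-V/def2-TZVP//B3LYP-D3(BJ)/def2-SVP in the gas phase.

What of free energy? Harmonic vibrations yield a barrier of 17.1 kcal/mol in free energy (harmonic, 1 atm) above the reactant at its lowest located minimum at ωB97M-V/def2-TZVP//B3LYP-D3(BJ)/def2-SVP in the gas phase. A change of standard state yields a barrier of 17.1 kcal/mol in free energy (harmonic, 1 M) above the reactant at its lowest located minimum at ωB97M-V/def2-TZVP//B3LYP-D3(BJ)/def2-SVP in the gas phase.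

The soft vibrations deserve a second look. The treatment of low modes after Grimme gives each vibration an entropy between that of a harmonic oscillator and that of a free rotor, closer to the rotor the softer the vibration, while zero-point energy and enthalpy stay harmonic. Treated that way, the step shows a barrier of 16.5 kcal/mol in free energy (low modes after Grimme, 1 atm) above the reactant at its lowest located minimum at ωB97M-V/def2-TZVP//B3LYP-D3(BJ)/def2-SVP in the gas phase. The other standard state shows a barrier of 16.5 kcal/mol in free energy (low modes after Grimme, 1 M) above the reactant at its lowest located minimum at ωB97M-V/def2-TZVP//B3LYP-D3(BJ)/def2-SVP in the gas phase.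

And the starting point of the count? The minimum at the reactant end of the path is a zero of its own, and from it the calculation reports a barrier of 17.0 kcal/mol in electronic energy above the minimum at the reactant end of the path at ωB97M-V/def2-TZVP//B3LYP-D3(BJ)/def2-SVP in the gas phase.

Where does the step lead? The step comes with a reaction energy of -3.7 kcal/mol in electronic energy between the reactant and the product, each at its lowest located minimum at ωB97M-V/def2-TZVP//B3LYP-D3(BJ)/def2-SVP in the gas phase. The blind forecast of -20.0 kcal/mol for the reaction energy in electronic energy between the reactant and the product, each at its lowest located minimum at ωB97M-V/def2-TZVP//B3LYP-D3(BJ)/def2-SVP in the gas phase turned out 16.3 kcal/mol too low. The path ends show a reaction energy of -3.6 kcal/mol in electronic energy between the minima at the two ends of the path at ωB97M-V/def2-TZVP//B3LYP-D3(BJ)/def2-SVP in the gas phase. The same two minima carry a reaction energy of 4.7 kcal/mol in electronic energy between the minima at the two ends of the path at B3LYP-D3(BJ)/def2-SVP in the gas phase.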